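Start with what you can read off the drawing: `O=S(=O)(c1ccccc1)[CH:7]=[N+:6]=[N-:9].N#CC[C:3]#[CH:4]>>N#CC[C:3]1=[CH:4][C@@H:7](S(=O)(=O)c2ccccc2)[N:6]=[N:9]1`. On the left, C7 carries a phenylsulfonyl group and one hydrogen, and it is bound to N6, which in turn is bound to the terminal N9. In the alkyne, C4 is the terminal carbon with its hydrogen, and C3 carries a cyanomethyl group. Which bonds must form? C7-C4 and N9-C3 close, and the product has a ring of five atoms in which C7 keeps its sulfonyl group and its hydrogen. The step drawn here, read from left to right, is a 1,3-dipolar cycloaddition of a diazo compound to an alkyne.

What would you forecast from this alone? The forecaster reasoned that the sulfonyl group lowered the filled orbital of the dipole and gave no acceleration through the usual nucleophilic channel. The forecaster judged the cyanomethyl group only weakly withdrawing. It expected a barrier somewhat above that of the parent reaction of a diazo compound with an alkyne. The forecaster reasoned that two pi bonds would give way to two sigma bonds, and it expected a strongly exothermic step.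

Now, how high is the saddle point? First the convention: the level is ωB97M-V/def2-TZVP//B3LYP-D3(BJ)/def2-SVP in the gas phase and the energies are given in electronic energy, unless something else is named; a barrier is counted from the separated molecules. The calculation gives a 15.2 kcal/mol barrier in electronic energy above the separated molecules at ωB97M-V/def2-TZVP//B3LYP-D3(BJ)/def2-SVP in the gas phase. On the height of this climb, the blind forecast of 19.0 kcal/mol for the barrier in electronic energy above the separated molecules at ωB97M-V/def2-TZVP//B3LYP-D3(BJ)/def2-SVP in the gas phase came out 3.8 kcal/mol too high.

"The barrier" can be quoted in several kinds of energy, so let us walk through them. Next comes a 16.2 kcal/mol barrier in electronic energy with zero-point energy above the separated molecules at ωB97M-V/def2-TZVP//B3LYP-D3(BJ)/def2-SVP in the gas phase. Then you meet a 15.7 kcal/mol barrier in enthalpy above the separated molecules at ωB97M-V/def2-TZVP//B3LYP-D3(BJ)/def2-SVP in the gas phase. And free energy? The harmonic treatment yields a 29.5 kcal/mol barrier in free energy (harmonic, 1 atm) above the separated molecules at ωB97M-V/def2-TZVP//B3LYP-D3(BJ)/def2-SVP in the gas phase. Treating the low modes after Grimme yields a 30.2 kcal/mol barrier in free energy (low modes after Grimme, 1 atm) above the separated molecules at ωB97M-V/def2-TZVP//B3LYP-D3(BJ)/def2-SVP in the gas phase.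

For a dissolved molecule, the standard state is the reference concentration, a molar one, at which its free energy is quoted, where a gas is quoted at a reference pressure. On the molar footing the harmonic treatment yields a 27.6 kcal/mol barrier in free energy (harmonic, 1 M) above the separated molecules at ωB97M-V/def2-TZVP//B3LYP-D3(BJ)/def2-SVP in the gas phase. The low-mode treatment then shows a 28.3 kcal/mol barrier in free energy (low modes after Grimme, 1 M) above the separated molecules at ωB97M-V/def2-TZVP//B3LYP-D3(BJ)/def2-SVP in the gas phase.

From where do you count? Every barrier so far starts at the separated molecules. The other starting point brings a 21.5 kcal/mol barrier in electronic energy above the complex of the two partners at ωB97M-V/def2-TZVP//B3LYP-D3(BJ)/def2-SVP in the gas phase. The same zero yields a 24.4 kcal/mol barrier in free energy (harmonic, 1 atm) above the complex of the two partners at ωB97M-V/def2-TZVP//B3LYP-D3(BJ)/def2-SVP in the gas phase.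

And where does the step lead? The path has a -52.1 kcal/mol reaction energy in electronic energy between the minima at the two ends of the path at ωB97M-V/def2-TZVP//B3LYP-D3(BJ)/def2-SVP in the gas phase. The step shows a -58.4 kcal/mol reaction energy in electronic energy between the separate, relaxed molecules of the two sides at ωB97M-V/def2-TZVP//B3LYP-D3(BJ)/def2-SVP in the gas phase. The blind forecast of -40.0 kcal/mol for the reaction energy in electronic energy between the separate, relaxed molecules of the two sides at ωB97M-V/def2-TZVP//B3LYP-D3(BJ)/def2-SVP in the gas phase came out 18.4 kcal/mol too high.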